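In `C=C(C)[C:2]1([OH:7])[O:1][CH:3]1N` the three-membered ring is made of O1, C2 and C3. C2 carries the hydroxyl oxygen O7 and the isopropenyl group; C3 carries an amino group and one hydrogen. The product `C=C(C)[C:2](=[O:1])[CH:3](N)[OH:7]` has no ring: O1 is the oxygen of a ketone at C2, which still holds the isopropenyl group, and O7 now stands on C3 beside the amino group.

Reading one structure against the other gives the bonds that must change. C3-O1 breaks, which opens the ring. C2-O7 breaks and C3-O7 forms, so the hydroxyl group moves as a whole from one ring carbon to its neighbour. C2-O1 rises to a double bond. At the saddle point the reacting atoms O1, C2, C3 and O7 form a ring of four atoms. The whole change is one step, `C=C(C)[C:2]1([OH:7])[O:1][CH:3]1N>>C=C(C)[C:2](=[O:1])[CH:3](N)[OH:7]`.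

The saddle point and the minima on both sides of it were optimised at B3LYP-D3(BJ)/def2-SVP in the gas phase; the other two levels enter as single points on these geometries. Two questions are open for this case. How high is the barrier for a hydroxyl shift that goes along with ring opening? And by how much does that number move when the level is changed while the geometries are kept?

A convention is needed here: barriers are counted from the minimum at the reactant end of the path; unless something else is named they are given in electronic energy, in the gas phase, at B3LYP-D3(BJ)/def2-SVP.

The shifts come ahead of the absolute values. According to the calculation, going from B3LYP-D3(BJ)/def2-SVP to M06-2X/def2-TZVP//B3LYP-D3(BJ)/def2-SVP, in electronic energy in the gas phase, raises the barrier, counted from the minimum at the reactant end of the path, by 4.8 kcal/mol. For the second change of level the calculation finds that going from B3LYP-D3(BJ)/def2-SVP to ωB97M-V/def2-TZVP//B3LYP-D3(BJ)/def2-SVP, in electronic energy in the gas phase, raises the barrier, counted from the minimum at the reactant end of the path, by 1.5 kcal/mol.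

The barriers themselves can then be set side by side in the same order of levels. The calculation gives that, on the geometries optimised at B3LYP-D3(BJ)/def2-SVP, the saddle point's and those of the minima on both sides, the barrier in electronic energy above the minimum at the reactant end of the path in the gas phase comes to 21.6 kcal/mol at B3LYP-D3(BJ)/def2-SVP, 26.4 kcal/mol at M06-2X/def2-TZVP and 23.0 kcal/mol at ωB97M-V/def2-TZVP.

What remains is the energy balance between the two ends of the path. At the geometry's own level the calculation gives a reaction energy in electronic energy between the minima at the two ends of the path at B3LYP-D3(BJ)/def2-SVP in the gas phase that comes to -19.3 kcal/mol. The next level in the series yields a reaction energy in electronic energy between the minima at the two ends of the path at M06-2X/def2-TZVP//B3LYP-D3(BJ)/def2-SVP in the gas phase that comes to -15.1 kcal/mol. For the remaining level the calculation gives a reaction energy in electronic energy between the minima at the two ends of the path at ωB97M-V/def2-TZVP//B3LYP-D3(BJ)/def2-SVP in the gas phase that comes to -16.5 kcal/mol.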